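Which bonds have to be made and broken in `CO[B:8](OC)[CH2:1][CH:5]=[CH2:6].C=C[CH:4]=[O:7]>>C=C[C@H:4]([CH2:6][CH:5]=[CH2:1])[O:7][B:8](OC)OC`, and what does the calculation give for the barrier of this step?

As drawn, from left to right, this step is an allylboration of an aldehyde.

C6-C4 and B8-O7 have to be made, and C1-B8 has to be broken. Two bonds form and one breaks, and three further bonds change as drawn. C5-C1 rises to a double bond, C6-C5 drops to a single bond, and O7-C4 drops to a single bond.

The boron reactant is `[CH2:6]=[CH:5][CH2:1][B:8](OC)OC`. Its B8 is bonded to two methoxy groups and to the methylene carbon C1. C1 is bonded to C5, and C5 is doubly bonded to the terminal methylene carbon C6, the end of the allyl chain remote from boron. The aldehyde is `C=C[CH:4]=[O:7]`. Its carbonyl carbon C4 is doubly bonded to O7 and bears one hydrogen and a vinyl group. The vinyl group is drawn unchanged on both sides of the arrow, and none of its bonds is among those that change. Neither reactant carries a formal charge.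

At the saddle point the reacting atoms B8, C1, C5, C6, C4 and O7 form a ring of six atoms, with the shape of a boat.

The product is `[CH2:1]=[CH:5][CH2:6][C@@H:4](C=C)[O:7][B:8](OC)OC`, an open chain with no ring. C4 now bears a hydrogen, the vinyl group, O7 and C6, and it is drawn as a stereocentre with one configuration. C1 is now a terminal methylene carbon, free of boron. B8 is now bonded to three oxygen atoms: O7 and those of its two methoxy groups.

The geometries come from B3LYP-D3(BJ)/def2-SVP; the barriers, electronic energies in the gas phase, count from the separated molecules.

Between M06-2X/def2-TZVP and ωB97M-V/def2-TZVP this step's barrier moves by +3.0 kcal/mol: from 9.3 kcal/mol to 12.3 kcal/mol.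

Over 70 steps of the class, computed alike, that change has a median of +2.2 kcal/mol; its middle eight tenths run from +1.6 kcal/mol to +2.9 kcal/mol: this step lies over the upper end of that span.

What to allow for on a next step of this class computed alike: 0.7 kcal/mol around the barrier at M06-2X/def2-TZVP with the class's median added, as in eight of ten or more of these steps.

On this step itself 9.3 kcal/mol with the median added gives 11.5 kcal/mol, 0.8 kcal/mol from the 12.3 kcal/mol at ωB97M-V/def2-TZVP: outside that allowance; without the median added the miss is 3.0 kcal/mol; this step is itself among the 70 steps counted.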